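`CC(C)(C)[CH:6]=[N+:1]=[N-:2].FC(F)(F)[C:4]#[CH:3]`

What does exchanging the group on C6, tert-butyl for phenyl, do to the barrier of the cycloaddition of a diazo compound with `C#CC(F)(F)F`, and what does it do to the transition state?

In `CC(C)(C)[CH:6]=[N+:1]=[N-:2]` the tert-butyl group sits directly on C6, the carbon end of the diazo unit, and in `c1ccc([CH:6]=[N+:1]=[N-:2])cc1` a phenyl group sits on that same atom. The partner, `FC(F)(F)[C:4]#[CH:3]`, carries a trifluoromethyl group on C4, and its other alkyne carbon, C3, carries a hydrogen. Two bonds form: C6-C4 and N2-C3. They close a ring of five atoms, as drawn in `CC(C)(C)[C@@H:6]1[N:1]=[N:2][CH:3]=[C:4]1C(F)(F)F` and `FC(F)(F)[C:4]1=[CH:3][N:2]=[N:1][C@@H:6]1c1ccccc1`. C6-N1 drops to a single bond in that ring, and C3-C4 drops from a triple to a double bond. The varied group stands on an atom that gains a bond, and that bond runs to the carbon bearing the trifluoromethyl group.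

The forecaster reasoned that the trifluoromethyl group would leave the alkyne electron-poor and that the reactivity of the dipole at C6 would decide the barrier. It expected the tert-butyl group to keep the nucleophilic character concentrated on C6. A phenyl group should spread that electron density over its ring by conjugation and stabilise the dipole before the reaction starts. The forecaster thought that the tert-butyl group would meet some repulsion from the trifluoromethyl group on C4. It judged that the electronic effect would outweigh this repulsion. The forecaster concluded that the tert-butyl member would have the lower barrier, and it guessed a size for the gap.

Energies are given in electronic energy at ωB97M-V/def2-TZVP//B3LYP-D3(BJ)/def2-SVP in the gas phase, unless something else is named, and a barrier is counted from the separated molecules. The blind forecast that the tert-butyl member would have the lower barrier holds: the barrier in electronic energy above the separated molecules at ωB97M-V/def2-TZVP//B3LYP-D3(BJ)/def2-SVP in the gas phase for the tert-butyl member, 8.2 kcal/mol, is lower than that for the phenyl member, 10.2 kcal/mol. On the size of the gap, the blind forecast of 3.0 kcal/mol for the gap by which the tert-butyl member would lie below the other, both barriers taken in electronic energy above the separated molecules at ωB97M-V/def2-TZVP//B3LYP-D3(BJ)/def2-SVP in the gas phase, came out 1.0 kcal/mol too large, which counts as a hit. Set side by side in the calculation, the barrier in electronic energy above the separated molecules at ωB97M-V/def2-TZVP//B3LYP-D3(BJ)/def2-SVP in the gas phase of the tert-butyl member lies 2.0 kcal/mol below that of the phenyl member.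

The charges are IAO charges and the bond orders are of Wiberg's kind, in the IAO basis, at B3LYP-D3(BJ)/def2-SVP. The questions at the transition states start with C6-C4, the new bond on the atom that carries the varied group, and then go on to N2-C3. C6-C4 and N2-C3 are about equally far along at the transition state of the phenyl member, and at the transition state of the tert-butyl member, C6-C4 and N2-C3 are about equally far along. Bond by bond and atom by atom, the two members are about the same in the share of its change in bond order that C6-C4 has made, the share of its change in bond order that N2-C3 has made, the charge on C6, the charge on N2, the charge on C4 and the charge on C3, all at the transition state. The transition state is early in both members.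

The step ends in the ring, and for the two products the reaction energy in electronic energy between the separate, relaxed molecules of the two sides at ωB97M-V/def2-TZVP//B3LYP-D3(BJ)/def2-SVP in the gas phase for the tert-butyl member, -63.7 kcal/mol, is lower than that for the phenyl member, -57.7 kcal/mol. The closing look goes to the level used for the geometries, where the barrier in electronic energy above the separated molecules at B3LYP-D3(BJ)/def2-SVP in the gas phase for the tert-butyl member, 3.6 kcal/mol, is lower than that for the phenyl member, 6.4 kcal/mol.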